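The case discussed here is a shift of a hydroxyl group between two neighbouring carbon atoms, `CC[CH:5]([C-:2]=[NH2+:3])[OH:4]>>CC/[CH:5]=[C:2](/[OH:4])[NH2:3]`. In the reactant `CC[CH:5]([OH:4])[C-:2]=[NH2+:3]`, C5 carries an ethyl group, one hydrogen and the hydroxyl oxygen O4, and it is joined to C2. As drawn, C2 bears a formal negative charge, has no hydrogen, and is doubly bonded to N3, which carries two hydrogens and a formal positive charge. In the product `CC/[CH:5]=[C:2](\[NH2:3])[OH:4]` no formal charges remain. O4 now sits on C2, N3 is an amino group on the same carbon, and C5 keeps its ethyl group and its hydrogen.

Reading the two drawings against each other gives the list of changes. C2-O4 forms. C5-O4 breaks. C2-N3 drops to a single bond, and C2-C5 rises to a double bond. The oxygen moves across a carbon-carbon bond that stays in place, so C2, C5 and O4 make up a three-membered ring at the transition state, while C2-N3 lies outside that ring.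

The drawings leave several things open. How high is the barrier for passing the hydroxyl group from one carbon to the other? Where on the path does the transition state lie? Does the path run through one stage or through several? And where does each of the two carbon-oxygen bonds reach the midpoint of its change?

Two conventions come before the numbers. For everything said below on bonding, the bond orders are of Wiberg's kind, in the IAO basis. As for energies, energies are given in electronic energy at B3LYP-D3(BJ)/def2-SVP in the gas phase, unless something else is named, and a barrier is counted from the minimum at the reactant end of the path.

The place to look near the reactant end is the oxygen atom and its distances to the two carbons: at 3% of the stretch of the path in which the bonds change the electronic energy at B3LYP-D3(BJ)/def2-SVP in the gas phase is 16.6 kcal/mol above the minimum at the reactant end of the path, with C2-O4 at 2.13 Å (bond order 0.12), C5-O4 at 1.47 Å (0.92).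

Next to consider are the midpoints of the two bonds to oxygen. In the calculation, C5-O4 is half changed at 54% of the stretch of the path in which the bonds change, and C2-O4 is half changed at 56% of that stretch. The saddle point can be located on the same scale: the transition state comes at 57% of that stretch. On its character, judged by how far the bond changes have come, the transition state is central. On the form of the profile, the path runs in one stage.

The height of the saddle point is the next quantity of interest. The computed path has a barrier of 49.8 kcal/mol in electronic energy above the minimum at the reactant end of the path at B3LYP-D3(BJ)/def2-SVP in the gas phase. A single-point energy on the same geometries yields a barrier of 51.7 kcal/mol in electronic energy above the minimum at the reactant end of the path at ωB97M-V/def2-TZVP//B3LYP-D3(BJ)/def2-SVP in the gas phase.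

What remains is the product side, where the same two distances from O4 are again the thing to inspect: at 96% of the stretch of the path in which the bonds change the electronic energy at B3LYP-D3(BJ)/def2-SVP in the gas phase is 19.7 kcal/mol above the minimum at the reactant end of the path, with C2-O4 at 1.50 Å (bond order 0.90), C5-O4 at 2.15 Å (0.08).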